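`CC[N+:1](=[CH2:7])[O-:4].CC[C:6](C)=[CH2:9]`

How does the group on N1 of the dipole change the barrier of its addition to the alkene `[CH2:9]=[C:6](C)CC`, and which other quantity changes from member to member along with it?

In each dipole N1 sits between O4 and C7, and N1 also carries the varied group, so that group stands on the atom bonded to both reacting ends. N1 bears the positive formal charge, O4 the negative one, and C7 is a bare methylene carbon. On the alkene, C6 carries a methyl group and an ethyl group, and C9 is a bare methylene end. The ethyl member shows what all four share: `CC[N+:1](=[CH2:7])[O-:4].CC[C:6](C)=[CH2:9]>>CC[N:1]1[CH2:7][CH2:9][C@@:6](C)(CC)[O:4]1`. Two bonds form, C7-C9 and O4-C6, and the product holds a ring of five atoms: N1, C7, C9, C6 and O4. C7-N1 drops to a single bond, and C9-C6 drops to a single bond.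

The other dipoles are `[CH2:7]=[N+:1]([O-:4])CC(=O)OC` with a (methoxycarbonyl)methyl group on N1, `[CH2:7]=[N+:1]([O-:4])C1CC1` with a cyclopropyl group, and `C=CC[N+:1](=[CH2:7])[O-:4]` with an allyl group. The ethyl, (methoxycarbonyl)methyl and allyl groups all reach N1 through a methylene carbon, and behind that carbon stand a methyl group, an ester group and a vinyl group respectively. The cyclopropyl group reaches N1 through a carbon of a three-membered ring.

From the structures the forecaster reasoned that the alkene would donate into the empty orbital of the dipole. It reasoned that anything pulling density out of the dipole would bring the barrier down. The forecaster judged that the ester group would exert the strongest inductive pull in the set. The vinyl group of the allyl member should be a weaker acceptor but still a real one. The ethyl group was thought to be the saturated reference and a mild donor. The cyclopropyl group should donate into the dipole through its bent bonds and should add a small cost at N1. The forecaster expected that the barriers would rise in the order (methoxycarbonyl)methyl, allyl, ethyl, cyclopropyl.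

The setting, unless another is named: electronic energy, ωB97M-V/def2-TZVP//B3LYP-D3(BJ)/def2-SVP, the gas phase, with a barrier measured from the separated molecules. On the barriers, the blind forecast that the barriers would rise in the order the (methoxycarbonyl)methyl member, the allyl member, the ethyl member and the cyclopropyl member holds as far as the calculation tells them apart: in rising order of the barrier in electronic energy above the separated molecules at ωB97M-V/def2-TZVP//B3LYP-D3(BJ)/def2-SVP in the gas phase: the (methoxycarbonyl)methyl member, 11.8 kcal/mol, and the allyl member, 11.9 kcal/mol, about the same; the ethyl member, 13.6 kcal/mol; the cyclopropyl member, 15.7 kcal/mol. The spread amounts to a range of 3.9 kcal/mol between the lowest and the highest value of the barrier in electronic energy above the separated molecules at ωB97M-V/def2-TZVP//B3LYP-D3(BJ)/def2-SVP in the gas phase in the series. The method used for the geometries gives a range of 5.8 kcal/mol between the lowest and the highest value of the barrier in electronic energy above the separated molecules at B3LYP-D3(BJ)/def2-SVP in the gas phase in the series.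

Which other quantity changes along with the barrier? The reaction energy comes next. In rising order of the reaction energy in electronic energy between the separate, relaxed molecules of the two sides at ωB97M-V/def2-TZVP//B3LYP-D3(BJ)/def2-SVP in the gas phase: the (methoxycarbonyl)methyl member, -39.4 kcal/mol; the allyl member, -36.8 kcal/mol, and the cyclopropyl member, -36.2 kcal/mol, and the ethyl member, -35.8 kcal/mol, about the same.

What of the geometry at the transition state? The distance to read is that of the forming carbon-carbon bond. The optimised structures have a C7-C9 distance of 2.17 Å at the transition state of the (methoxycarbonyl)methyl member and a C7-C9 distance of 2.18 Å at the transition state of the ethyl member. Beside them stand a C7-C9 distance of 2.18 Å at the transition state of the cyclopropyl member and a C7-C9 distance of 2.18 Å at the transition state of the allyl member.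

How far have the bonds changed at that point? By bond order is meant the Wiberg bond order in the IAO basis, at B3LYP-D3(BJ)/def2-SVP. The transition state is early in all four members. In numbers, the two forming bonds have made 34% of their change in bond order on average at the transition state of the (methoxycarbonyl)methyl member, and the two forming bonds have made 36% of their change in bond order on average at the transition state of the cyclopropyl member. Alongside these, the two forming bonds have made 36% of their change in bond order on average at the transition state of the ethyl member, and the two forming bonds have made 36% of their change in bond order on average at the transition state of the allyl member. Bond by bond, C7-C9 has made 39% of its change in bond order at the transition state of the (methoxycarbonyl)methyl member, and O4-C6 has made 30% of its change in bond order. Beside that, C7-C9 has made 40% of its change in bond order at the transition state of the cyclopropyl member, and O4-C6 has made 32% of its change in bond order.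

How evenly do the two forming bonds change? The calculation assigns a synchronicity of 0.87 at the transition state of the (methoxycarbonyl)methyl member and a synchronicity of 0.89 at the transition state of the cyclopropyl member. The remaining two have a synchronicity of 0.89 at the transition state of the ethyl member and a synchronicity of 0.89 at the transition state of the allyl member.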